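Take the bonds that have to be made and broken, label by label, and read them off this reaction: `CCC(=O)[N-:7][N+:1](C)=[CH2:5].CS[C:2]#[CH:6]>>CCC(=O)[N:7]1[N:1](C)[CH2:5][C:2](SC)=[CH:6]1`. The step drawn here, read from left to right, is a 1,3-dipolar cycloaddition of an azomethine imine to an alkyne.

What has to be made? Two bonds: C5-C2 forms and N7-C6 forms, and each joins an atom of the azomethine imine to an atom of the alkyne. And broken? C5-N1 drops to a single bond, and C2-C6 goes from triple to double.

Now, what do you find at each of these atoms? In the azomethine imine, N7 carries the negative formal charge and a propanoyl group, and it is bonded to N1. N1 carries the positive formal charge and a methyl group, and its double bond runs to C5, a methylene end. In the alkyne, C2 carries a methylthio group and C6 carries one hydrogen. What do you get in the product? You get a neutral molecule with a five-membered ring of N7, N1, C5, C2 and C6, and the methylthio group stands on a carbon of the ring double bond.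

Nothing was optimised in a solvent model: the gas-phase geometries are kept, and the energy in such a model is computed on them as they are; the barriers told here are electronic energies, all at B3LYP-D3(BJ)/def2-SVP; a barrier is counted from the separated molecules. For this step a barrier of 5.3 kcal/mol in the gas phase stands beside one of 6.8 kcal/mol in a conductor-like polarizable continuum model of toluene: a change of +1.5 kcal/mol. Taking the 187 counted steps of the class together, the barrier shifts by a median of +1.7 kcal/mol, in eight of ten steps by +1.0 kcal/mol to +3.0 kcal/mol; this step belongs to those counted and lies within that span. Should a further step of the class come up, the barrier in the gas phase plus 1.7 kcal/mol serves as the estimate of the one in the conductor-like model of toluene; the margin on that is 1.3 kcal/mol, the span's greatest distance from the median; the margin takes up the spread of the shift: how near a continuum model comes to a real solvent is another matter; at 1.3 kcal/mol the margin is over half of the median's 1.7 kcal/mol: the rule says which way the barrier shifts rather than how far. Worked through for this step, 5.3 kcal/mol plus 1.7 kcal/mol equals 7.0 kcal/mol; computed in the conductor-like model of toluene, the barrier is 6.8 kcal/mol, a distance of 0.2 kcal/mol, inside the margin; the barrier in the gas phase, left as it is, lies 1.5 kcal/mol from the value computed in the conductor-like model of toluene.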